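`N#C[C@@H:4]1[CH:7]=[C:9](C(F)(F)F)[O:5]1`

O5-C4 has to break in `N#C[C@@H:4]1[CH:7]=[C:9](C(F)(F)F)[O:5]1>>N#C/[CH:4]=[CH:7]/[C:9](C(F)(F)F)=[O:5]`. That is the one bond I must cut. No bond has to be made between atoms that start apart. I hold on to that and read the left side. It has a four-membered ring. Three carbons and one oxygen make it up. The ring atoms run C4, C7, C9, O5, and O5 closes back onto C4. C4 carries the cyano group and one hydrogen. C7 carries one hydrogen. C9 carries the trifluoromethyl group. The double bond of the ring joins C7 and C9. C4 is a stereocentre as drawn.

Now the right side. There is no ring left. It is an open chain: the cyano group, C4, C7, C9, the trifluoromethyl group. O5 hangs on C9 alone, as a carbonyl oxygen. C4 is no stereocentre any more. So the drawing asks for more than the one cut. C7-C4 rises to a double bond. O5-C9 rises to a double bond. C9-C7 drops to a single bond.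

As drawn, from left to right, this step is a four-electron ring opening of a 2H-oxete.

I fix my terms now, for energies and for bonds. What follows is electronic energy at B3LYP-D3(BJ)/def2-SVP in the gas phase wherever nothing else is named, with each barrier counted from the minimum at the reactant end of the path. The bond orders are of Wiberg's kind, in the IAO basis. Along the path the bonds change in one stage.

I trace O5-C4 along the path. Where does the transition state lie? The transition state lies at 50% of the stretch of the path in which the bonds change. How far has the bond change come at that point? Judged by how far the bond change has come at the transition state, 44% (under 40% early, over 60% late), the transition state is central; the per cent of the stretch says where it lies on the way, which is another measure.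

I stay at the saddle point and read O5-C4. What length and bond order does it have there, and what energy? At 50% of the stretch of the path in which the bonds change the electronic energy at B3LYP-D3(BJ)/def2-SVP in the gas phase is 21.9 kcal/mol above the minimum at the reactant end of the path, with O5-C4 at 1.95 Å (bond order 0.54). How high is the barrier? In the calculation the climb comes out as a 21.9 kcal/mol barrier in electronic energy above the minimum at the reactant end of the path at B3LYP-D3(BJ)/def2-SVP in the gas phase, and as a 26.5 kcal/mol barrier in electronic energy above the minimum at the reactant end of the path at ωB97M-V/def2-TZVP//B3LYP-D3(BJ)/def2-SVP in the gas phase.

Where on the stretch does O5-C4 reach the middle of its change? O5-C4 is half changed at 54% of the stretch of the path in which the bonds change.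

Then I look again at O5-C4. At 95% of the stretch of the path in which the bonds change the electronic energy at B3LYP-D3(BJ)/def2-SVP in the gas phase is 6.3 kcal/mol above the minimum at the reactant end of the path, with O5-C4 at 2.24 Å (bond order 0.13).

The point at 95% of that stretch is not the path's end: its energy stands 39.5 kcal/mol above the minimum at the product end of the path. The calculation gives the step a reaction energy in electronic energy between the minima at the two ends of the path at B3LYP-D3(BJ)/def2-SVP in the gas phase that comes to -33.2 kcal/mol.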